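This molecule has three rings in a row: a benzene ring, a thiazole ring at the centre and an isoxazole ring, joined by an amine nitrogen on one side of the thiazole and an amide link on the other. `[c:5]1([NH:3][C:1](=[O:7])[c:2]2sc(nc2N)Nc2ccccc2)[cH:6]c(no1)C` Behind both energies and geometries stands OrbMol v2, which is a neural network potential. The amide nitrogen N3 is bonded to C5 of the isoxazole, and the carbonyl carbon C1 is bonded to C2 of the thiazole. The isoxazole also carries a methyl group, away from the link, and its ring oxygen and C6 are the neighbours of C5. At the thiazole, the ring sulfur is a neighbour of C2, and the carbon on the other side of C2 bears an amino group. What happens here is a rotation around the bond from carbon to nitrogen in an N-aryl amide. The bond that turns is C1-N3. On its carbon end sit O7 and the thiazole, and on its nitrogen end sit H3 and the isoxazole.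

The drawing leaves several matters open. Which group faces O7 at each end of the step, and where do the groups on N3 pass on the way? Does C1-N3 stretch as it turns, and do the other bonds at C1 respond? Does N3 stay flat throughout? How high is the saddle point, and where does the step finish?

The torsions come first. C5 and H3 trade places: C5 is on the side of O7 in the form it leaves, H3 in the form it reaches. The dihedral angle O7-C1-N3-H3 passes from about 175° in the form it leaves to 73° at the saddle and to about 10° in the form it reaches. The torsion O7-C1-N3-C5 reads -61° in the transition structure, against about 0° in the form it leaves and about -140° in the form it reaches. At the saddle point both groups on N3 lean toward O7, one on each face of the carbonyl plane.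

The bonds at C1 follow. C1-N3 reads 1.46 Å in the transition state, against 1.39 Å in the form it leaves and 1.40 Å in the form it reaches. C1-C2 reads 1.41 Å at the saddle, against 1.44 Å in the form it leaves and 1.43 Å in the form it reaches. C1-O7 is 1.23 Å in the form it leaves, 1.22 Å at the saddle point and 1.23 Å in the form it reaches.

Attention then moves to N3 and its link to the isoxazole. The angle sum at N3 is 360° in the form it leaves, about 340° in the transition structure and 354° in the form it reaches. Only one of the two paths over the top was calculated. The departure from flat about C5-N3 runs from about 5° through about 25° at the saddle to about 10°.

The energies complete the account. Values are gas-phase electronic energy, counted from the first minimum. This turn requires a climb of 10.0 kcal/mol to the saddle point. The path began from a single starting conformer. The step ends 3.7 kcal/mol above its start. That leaves 6.3 kcal/mol for the reverse step. The potential was built to copy ωB97M-V in def2-TZVPD.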